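Start with what the forecaster could see, and what it could not. It had the structures, the bonds that change, the level and the medium. It had no number of the calculation, so it knew no energy, no length and no bond order. You get the same drawing now: `[BH3-:4][NH3+:1].FC(F)[C:3](C1OCCO1)=[O:5]>>[BH2:4][NH2:1].FC(F)[C@H:3](C1OCCO1)[OH:5]`. The step drawn here, read from left to right, is a transfer of two hydrogens from an amine borane to a carbonyl group. Partner A is `[BH3-:4][NH3+:1]`, which bears N1, H1, B4 and H4, and partner B is `[O:5]=[C:3](C(F)F)C1OCCO1`, which bears C3 and O5.

What can you read off the drawing? B4 and N1 are bonded to each other, B4 carries H4 and N1 carries H1. C3 bears a difluoromethyl group and the acetal ring, and it is doubly bonded to O5. That ring is five-membered and holds two oxygens. Which bonds must change? H1-O5 and H4-C3 form, H1-N1 and B4-H4 break, and C3-O5 drops to a single bond.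

Now follow the forecaster through the barrier. It reasoned that both groups on C3 would pull electron density away from that carbon. It thought that this would make adding a hydride cheaper. The forecaster judged that the polarised boron-hydrogen bond should be a good hydride source and that the ammonium end should be a good proton source. The forecaster concluded that the barrier should stay below that of a plain dialkyl ketone.

And the geometry? The forecaster expected the hydride to move ahead of the proton. The forecaster reasoned that C3 would gain charge as H4 approached, and that only then would O5 be basic enough to pull H1 from N1. The new H4-C3 bond should be fairly well developed at the saddle point, and H1-O5 should still be long. The forecaster concluded that the structure would stand roughly midway between reactant and product, a central transition state.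

Now to the calculation. Unless something else is named, an energy here is an electronic energy at ωB97M-V/def2-TZVP on geometries from B3LYP-D3(BJ)/def2-SVP in the gas phase, and a barrier is counted from the separated molecules. The saddle point carries a single imaginary frequency of 288i cm-1. How high is the climb? Starting from the pair, the calculation gives a 4.4 kcal/mol barrier in electronic energy above the complex of the two partners at ωB97M-V/def2-TZVP//B3LYP-D3(BJ)/def2-SVP in the gas phase. Next comes a -4.1 kcal/mol barrier in electronic energy above the separated molecules at ωB97M-V/def2-TZVP//B3LYP-D3(BJ)/def2-SVP in the gas phase. The blind forecast of 19.0 kcal/mol for the barrier in electronic energy above the separated molecules at ωB97M-V/def2-TZVP//B3LYP-D3(BJ)/def2-SVP in the gas phase came out 23.1 kcal/mol too high. The minus sign means that the saddle point lies below the separated molecules, which first bind to a complex 8.5 kcal/mol below them.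

What does reaching this shape cost each partner? The electronic distortion energy of partner B at B3LYP-D3(BJ)/def2-SVP in the gas phase, 9.9 kcal/mol, is smaller than that of partner A, 11.2 kcal/mol. Against those costs stands an electronic interaction energy of -32.4 kcal/mol between the two distorted partners at the transition state at B3LYP-D3(BJ)/def2-SVP in the gas phase. Which orbital pair lies closer in energy? The gap from the HOMO of partner B to the LUMO of partner A at B3LYP-D3(BJ)/def2-SVP, 7.2 eV, is larger than the gap from the HOMO of partner A to the LUMO of partner B at B3LYP-D3(BJ)/def2-SVP, 5.8 eV. And the step as a whole? Its balance is a reaction energy in electronic energy between the separate, relaxed molecules of the two sides at ωB97M-V/def2-TZVP//B3LYP-D3(BJ)/def2-SVP in the gas phase that comes to -32.8 kcal/mol.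

Turn to the geometry, beginning with the new carbon-hydrogen bond. The optimised saddle point has H4-C3 at 1.46 Å at the transition state, and the path closes with H4-C3 at 1.11 Å at the product end of the path. The blind forecast of 1.45 Å for H4-C3 at the transition state came out 0.01 Å too short, which counts as a hit. What about the new oxygen-hydrogen bond? The same structure shows H1-O5 at 1.52 Å, and the path closes with H1-O5 at 0.97 Å at the product end of the path. The blind forecast of 1.60 Å for H1-O5 at the transition state came out 0.08 Å too long, which counts as a hit. In the two bonds that break, you start from H1-N1 at 1.03 Å at the reactant end of the path and arrive at H1-N1 at 1.09 Å at the transition state. The other one runs from B4-H4 at 1.23 Å at the reactant end of the path to B4-H4 at 1.33 Å at the transition state.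

One question remains: what does the saddle point look like as a whole? By bond order is meant the Wiberg bond order in the IAO basis, by charge the IAO charge, at B3LYP-D3(BJ)/def2-SVP. Take the forming bonds: H4-C3 stands at 34% of its change in bond order at the transition state, and H1-O5 stands at 19% of its change in bond order. Now take the breaking bonds: B4-H4 stands at 36% of its change in bond order, and H1-N1 stands at 19% of its change in bond order. Over all four, the four forming and breaking bonds have made 27% of their change in bond order on average. The blind forecast that the transition state would be central does not hold: the saddle point is early.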